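A: Here is the step as drawn: `CC(C)C/[C:3](=[CH:2]/[CH-:10][N+:8](C)=[CH2:4])[CH3:1]>>CC(C)C[C:3](/[CH:2]=[CH:10]\[N:8](C)[CH3:4])=[CH2:1]`. On the left, C1 is a methyl group on C3, and C3 also carries a branched four-carbon chain. C3 is double-bonded to C2, and C2 is joined to C10. C10 bears a formal negative charge and N8 a formal positive one. N8 holds a methyl group and is double-bonded to C4, a methylene end.

B: What changes between the two sides?

A: H1 leaves the methyl group on C1 and ends up on C4, so H1-C1 breaks and H1-C4 forms. C1-C3 rises to a double bond and C3-C2 drops to a single bond. C2-C10 rises to a double bond and N8-C4 drops to a single bond. On the right, the charges are gone and C4 is a methyl group on nitrogen.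

B: So what do we call it?

A: As drawn, from left to right, this step is a [1,6] shift of hydrogen from a methyl group, cis to the dipole on the far carbon of the vinyl group, to the methylene end of a vinyl azomethine ylide, giving an N-methyl-1-aminodiene.

B: Where do the structures come from?

A: The saddle point and the minima on both sides were optimised at B3LYP-D3(BJ)/def2-SVP. The other two levels are single points on those geometries.

B: Then there are two questions. How high is the barrier at each level, and how large is the shift from the geometry's own level?

A: What follows is electronic energy at B3LYP-D3(BJ)/def2-SVP in the gas phase, with each barrier counted from the reactant at its lowest located minimum, wherever nothing else is named. On that footing, the calculation gives a barrier of 7.0 kcal/mol above the reactant at its lowest located minimum, in electronic energy at B3LYP-D3(BJ)/def2-SVP in the gas phase.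

B: And with the dispersion term left off?

A: That single point comes to a barrier of 8.7 kcal/mol above the reactant at its lowest located minimum, in electronic energy at B3LYP/def2-SVP//B3LYP-D3(BJ)/def2-SVP in the gas phase.

B: And the remaining level?

A: There the step has a barrier of 5.2 kcal/mol above the reactant at its lowest located minimum, in electronic energy at PBE0-D3(BJ)/def2-SVP//B3LYP-D3(BJ)/def2-SVP in the gas phase.

B: What separates the two ends of the step at each level?

A: The geometry's own level gives a reaction energy of -17.7 kcal/mol between the reactant and the product, each at its lowest located minimum, in electronic energy at B3LYP-D3(BJ)/def2-SVP in the gas phase. The single point with the dispersion term left off gives a reaction energy of -15.3 kcal/mol between the reactant and the product, each at its lowest located minimum, in electronic energy at B3LYP/def2-SVP//B3LYP-D3(BJ)/def2-SVP in the gas phase. The remaining single point gives a reaction energy of -17.6 kcal/mol between the reactant and the product, each at its lowest located minimum, in electronic energy at PBE0-D3(BJ)/def2-SVP//B3LYP-D3(BJ)/def2-SVP in the gas phase.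

B: Now the shifts in the barrier, in the same order of levels. What does the dispersion term amount to?

A: At B3LYP-D3(BJ)/def2-SVP, in electronic energy, the D3(BJ) dispersion term lowers the barrier, counted from the reactant at its lowest located minimum, by 1.7 kcal/mol.

B: And the change of level?

A: In electronic energy in the gas phase, the change from B3LYP-D3(BJ)/def2-SVP to PBE0-D3(BJ)/def2-SVP//B3LYP-D3(BJ)/def2-SVP lowers the barrier, counted from the reactant at its lowest located minimum, by 1.8 kcal/mol.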